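`CC(=O)c1ccc([C:2](=[CH2:8])[CH2:1][O:3][C:9](C)=[S:5])cc1`

Six atoms make up the ring in which the bonds change: C1, C2, C8, S5, C9 and O3 of the reaction `CC(=O)c1ccc([C:2](=[CH2:8])[CH2:1][O:3][C:9](C)=[S:5])cc1>>CC(=O)c1ccc([C:2]([CH2:8][S:5][C:9](C)=[O:3])=[CH2:1])cc1`. In the calculation, these six atoms pass through the saddle point in a chair shape. In the reactant they form an open chain that runs from S5 to C8. C9 carries a double bond to S5, a single bond to O3 and a methyl group. O3 is joined to the methylene carbon C1, and C1 is joined to C2. C2 carries a double bond to the terminal methylene carbon C8 and bears an aromatic ring, and that ring has an acetyl group para to C2. The two ends of the chain, S5 and C8, share no bond in the reactant. In the rearrangement, the new bond S5-C8 forms and closes the ring, and O3-C1 breaks and opens it again at another place. C9-O3 rises to a double bond, and C9 is now a carbonyl carbon. S5-C9 drops to a single bond, and S5 now links C8 to C9. C1-C2 rises to a double bond, and C1 is now the terminal methylene carbon. C2-C8 drops to a single bond.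

The numbers of 34 reactions of our own computing, each, as drawn, a [3,3] rearrangement of an O-allylic thiono compound to the S-allylic thiolo compound, drawn as one step, stand together on a card (a summary in numbers, counted over reactions of one class) of this reaction's class; they all start from an O-allylic S-methyl xanthate, N,N-dimethylthionocarbamate, O-methyl thionocarbonate or thionoacetate whose allyl part bears one group, an aromatic ring, on the middle carbon, an O-allyl S-aryl xanthate, or an O-allyl thionoester with an aromatic ring on the thiocarbonyl carbon; where a reaction has more than one path, the card counts the one that passes through a chair-shaped saddle point. Energies are electronic energies at ωB97M-V/def2-TZVP//B3LYP-D3(BJ)/def2-SVP in the gas phase; a barrier counts from the minimum at the reactant end of the path. Half of the card's barriers lie under 24.4 kcal/mol, half over it; the middle eight tenths reach from 20.8 kcal/mol to 32.6 kcal/mol. On its own members, one left out at a time, the card's estimate errs by 3.7 kcal/mol on the mean and stays within two kcal/mol for 47% of them. The card's estimate for this reaction, made without it, comes to 24.0 kcal/mol. Computed, this reaction's barrier comes to 32.5 kcal/mol. Held against the range that eight in ten of the card's barriers fill, this barrier lies at its upper edge, within 0.1 kcal/mol of that end. By 8.5 kcal/mol the estimate is too low: a miss larger than the card's mean error, 3.7 kcal/mol. At the saddle point, for S5-C8 eight of ten of the card's reactions have 2.55 Å to 2.68 Å, the card estimates 2.59 Å, and the calculation gives 2.57 Å; for O3-C1 eight of ten of the card's reactions have 1.88 Å to 1.92 Å, the card estimates 1.91 Å, and the calculation gives 1.88 Å.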